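Two bonds have to break in `O=[C:7]1[CH2:6][C:8](F)(F)[CH2:5]1>>O=[C:7]=[CH2:6].F[C:8](F)=[CH2:5]`: C6-C8 and C5-C7. The step drawn here, read from left to right, is a [2+2] cycloreversion of a cyclobutanone to a ketene and an alkene. The reactant `O=[C:7]1[CH2:6][C:8](F)(F)[CH2:5]1` is a four-membered ring of carbon atoms in which C7 carries the carbonyl oxygen, C8 carries two fluorine atoms, and the methylene carbons C5 and C6 each link C7 to C8. Of the four ring bonds, C6-C8 joins a methylene carbon to the difluorinated carbon, and C5-C7 joins the other methylene carbon to the carbonyl carbon. C6-C7 rises to a double bond in the ketene `[CH2:6]=[C:7]=O`, whose C7 bears the oxygen and whose C6 bears two hydrogens; C8-C5 rises to a double bond in the alkene `[CH2:5]=[C:8](F)F`, whose C8 bears the two fluorine atoms and whose C5 bears two hydrogens. Electronic energies in the gas phase, barriers from the reactant at its lowest located minimum; both levels on geometries from B3LYP-D3(BJ)/def2-SVP. The barrier of this step: 54.7 kcal/mol at B3LYP-D3(BJ)/def2-SVP; 61.2 kcal/mol at ωB97M-V/def2-TZVP; the move, +6.5 kcal/mol. The moves of 53 steps computed alike in its class have the median +6.2 kcal/mol; eight of ten of those steps lie between +4.2 kcal/mol and +8.8 kcal/mol: this step lies inside that span. For a next step computed alike expect the barrier at ωB97M-V/def2-TZVP within 2.6 kcal/mol of its barrier at B3LYP-D3(BJ)/def2-SVP plus the class's median: no fewer than eight of ten counted steps lay within the allowance. With nothing added this step's barriers at B3LYP-D3(BJ)/def2-SVP and at ωB97M-V/def2-TZVP lie 6.5 kcal/mol apart; counting the median in, the sum is 60.9 kcal/mol, the distance 0.3 kcal/mol: within the allowance. This step is one of the 53 steps counted.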